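`[CH:8]#[N+:9][CH2-:5].CN(c1ccccc1)[C:3]#[N:4]`

How far along its path does the saddle point of this step lie, and where does that stand among steps of its class?

As drawn, the reacting carbon C8 carries one hydrogen and is bound to N9 by a triple bond. N9 carries a formal positive charge, and its two neighbours are C8 and C5. C5 is a methylene end with two hydrogens and a formal negative charge. In the other molecule, C3 is the nitrile carbon, and its one substituent is an amino nitrogen that bears a methyl group and a phenyl group. These two groups stand next to the reacting atom C3, one atom removed from it. N4, the nitrile nitrogen, carries no substituent.

The whole reaction, with its reacting atoms labelled, is `[CH:8]#[N+:9][CH2-:5].CN(c1ccccc1)[C:3]#[N:4]>>CN(c1ccccc1)[C:3]1=[N:4][CH2:5][N:9]=[CH:8]1`. As drawn, from left to right, this step is a 1,3-dipolar cycloaddition of a nitrile ylide to a nitrile.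

The ylide `[CH:8]#[N+:9][CH2-:5]` brings the three-atom chain C8, N9, C5, and the nitrile `CN([C:3]#[N:4])c1ccccc1` brings its two atoms C3 and N4. Two bonds form between them: C8-C3 joins the hydrogen-bearing carbon of the ylide to the nitrile carbon, and C5-N4 joins the methylene end to the nitrile nitrogen. No bond breaks, and every atom of both molecules is still there in `CN([C:3]1=[N:4][CH2:5][N:9]=[CH:8]1)c1ccccc1`. The product holds a five-membered ring of three carbon atoms and two nitrogen atoms. Going round it from the carbon with the amino group, the atoms are C3, N4, C5, N9 and C8. C3-N4, a triple bond in the nitrile, is drawn as a double bond in the product, and the ylide's own triple bond is drawn as a double bond there as well. C5 stands as a methylene group between the two ring nitrogens, C8 keeps its hydrogen, and C3 keeps its amino group with the methyl and phenyl groups. The formal charges of the ylide are gone from the drawn product.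

At B3LYP-D3(BJ)/def2-SVP in the gas phase: electronic energies, counted from the complex of the two partners; a bond's progress is the share made of its change in Wiberg bond order between the path's two ends. The step has a barrier of 15.1 kcal/mol and a reaction energy of -60.5 kcal/mol. At the saddle point C8-C3 measures 2.23 Å (bond order 0.28) and C5-N4 measures 2.47 Å (bond order 0.19). 22%: so far, on the mean, the two forming bonds have come at the saddle point; over 33 steps of the class, computed alike, the median is 23%, and the middle eight tenths run from 18% to 24%: this step lies inside that span. These steps split at their median reaction energy, -57.3 kcal/mol: the more downhill half has its saddle points at a median of 22%, the other half at 24%: in this class the bonds have come less far at the saddle points of the more downhill steps; this step is of the more downhill half. Beside two other classes computed alike, from the most downhill on, each with its median reaction energy and the median of how far the bonds have come at its saddle points: this step's own class, 33 steps: -57.3 kcal/mol, 23%; 60 steps of the kind a 1,3-dipolar cycloaddition of a nitrone to a nitrile: -16.6 kcal/mol, 40%; 39 steps of the kind a loss of carbon dioxide from a 4-alkylidene beta-lactone to an allene: -3.5 kcal/mol, 61%. Eight of ten or more of the steps of this step's class keep within 5 points of its median; allow for as much on a next step of the class; less far the more downhill that next step is.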